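In `C[C@@:3]1([CH:2]=O)[CH:6]=[CH:8][CH:1]=[C:9]1c1ccccc1Cl>>C[C:3]1=[CH:6][CH:8]=[CH:1][C@:9]1(c1ccccc1Cl)[CH:2]=O` the formyl carbon C2 has to change its ring partner: the new bond C2-C9 forms and C2-C3 breaks. As drawn, from left to right, this step is a [1,5]-sigmatropic shift of an acyl group around a cyclopentadiene ring. Read the two ends side by side. C3 starts out with the methyl group and the formyl group on it, and C9 starts out with the chlorophenyl ring. In the product, C3 keeps the methyl group alone, and C9 holds both the chlorophenyl ring and the formyl group. The five-membered carbon ring stays a five-membered ring from one side to the other. Its double bonds shift: C3-C6 rises to a double bond, C1-C8 rises to a double bond, C9-C1 drops to a single bond and C8-C6 drops to a single bond.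

A synthetic chemist asks a plain thing here: how high is the barrier to this shift? A second question stands behind it: when someone quotes that barrier, which number do they mean? How far apart do the different ways of counting put one saddle point, and how much hangs on the method, or on a solvent around the molecule?

To start with the convention, unless something else is named, an energy here is an electronic energy at ωB97M-V/def2-TZVP on geometries from B3LYP-D3(BJ)/def2-SVP in the gas phase, and a barrier is counted from the reactant at its lowest located minimum. The climb to the saddle point comes out as a barrier of 14.8 kcal/mol in electronic energy above the reactant at its lowest located minimum at ωB97M-V/def2-TZVP//B3LYP-D3(BJ)/def2-SVP in the gas phase.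

Now the vibrations enter, one correction at a time. The zero-point correction brings us to a barrier of 13.8 kcal/mol in electronic energy with zero-point energy above the reactant at its lowest located minimum at ωB97M-V/def2-TZVP//B3LYP-D3(BJ)/def2-SVP in the gas phase. Thermal corrections bring a barrier of 13.4 kcal/mol in enthalpy above the reactant at its lowest located minimum at ωB97M-V/def2-TZVP//B3LYP-D3(BJ)/def2-SVP in the gas phase. The next stop is a barrier of 14.7 kcal/mol in free energy (harmonic, 1 atm) above the reactant at its lowest located minimum at ωB97M-V/def2-TZVP//B3LYP-D3(BJ)/def2-SVP in the gas phase. The treatment of low modes after Grimme gives each vibration an entropy between that of a harmonic oscillator and that of a free rotor, the softer the vibration the closer to the rotor, while zero-point energy and enthalpy stay harmonic. That treatment gives a barrier of 14.4 kcal/mol in free energy (low modes after Grimme, 1 atm) above the reactant at its lowest located minimum at ωB97M-V/def2-TZVP//B3LYP-D3(BJ)/def2-SVP in the gas phase. The change of standard state gives a barrier of 14.7 kcal/mol in free energy (harmonic, 1 M) above the reactant at its lowest located minimum at ωB97M-V/def2-TZVP//B3LYP-D3(BJ)/def2-SVP in the gas phase. Its partner with the low-mode treatment is a barrier of 14.4 kcal/mol in free energy (low modes after Grimme, 1 M) above the reactant at its lowest located minimum at ωB97M-V/def2-TZVP//B3LYP-D3(BJ)/def2-SVP in the gas phase.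

The same structures can go to other methods, and a chemist reading the result wants to see them in a row. Keeping the structures of the saddle point and of the minima on both sides as B3LYP-D3(BJ)/def2-SVP gave them, the barrier in electronic energy above the reactant at its lowest located minimum in the gas phase is 15.0 kcal/mol at B3LYP-D3(BJ)/def2-SVP, 14.7 kcal/mol at M06-2X/6-31G(d), 12.9 kcal/mol at PBE0-D3(BJ)/def2-TZVP, 15.6 kcal/mol at ωB97X-D/def2-SVP and 14.8 kcal/mol at ωB97M-V/def2-TZVP. Taking the methods in turn, in electronic energy in the gas phase, the change from B3LYP-D3(BJ)/def2-SVP to M06-2X/6-31G(d)//B3LYP-D3(BJ)/def2-SVP moves the barrier, counted from the reactant at its lowest located minimum, by 0.3 kcal/mol, which counts as about the same. Next, in electronic energy in the gas phase, the change from B3LYP-D3(BJ)/def2-SVP to PBE0-D3(BJ)/def2-TZVP//B3LYP-D3(BJ)/def2-SVP lowers the barrier, counted from the reactant at its lowest located minimum, by 2.1 kcal/mol. Then, in electronic energy in the gas phase, the change from B3LYP-D3(BJ)/def2-SVP to ωB97X-D/def2-SVP//B3LYP-D3(BJ)/def2-SVP moves the barrier, counted from the reactant at its lowest located minimum, by 0.6 kcal/mol, which counts as about the same.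

What does a solvent continuum do to the saddle point? Going from the gas phase to a conductor-like polarizable continuum model of toluene at B3LYP-D3(BJ)/def2-SVP, in electronic energy, moves the barrier, counted from the reactant at its lowest located minimum, by 0.0 kcal/mol, which counts as about the same, and going from the gas phase to the SMD (solvation model based on density) continuum model of toluene at B3LYP-D3(BJ)/def2-SVP, in electronic energy, moves the barrier, counted from the reactant at its lowest located minimum, by 0.1 kcal/mol, which counts as about the same. Likewise, going from the gas phase to a conductor-like polarizable continuum model of acetonitrile at B3LYP-D3(BJ)/def2-SVP, in electronic energy, moves the barrier, counted from the reactant at its lowest located minimum, by 0.1 kcal/mol, which counts as about the same, and going from the gas phase to the SMD (solvation model based on density) continuum model of acetonitrile at B3LYP-D3(BJ)/def2-SVP, in electronic energy, moves the barrier, counted from the reactant at its lowest located minimum, by 0.1 kcal/mol, which counts as about the same.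

And where does the step lead once the formyl group has moved? The path shows a 3.1 kcal/mol reaction energy in electronic energy between the minima at the two ends of the path at B3LYP-D3(BJ)/def2-SVP in the gas phase. The step closes with a 2.7 kcal/mol reaction energy in electronic energy between the minima at the two ends of the path at ωB97M-V/def2-TZVP//B3LYP-D3(BJ)/def2-SVP in the gas phase.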